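`c1ccc(cc1)-c1c(sc2c1c([NH:1][CH:9]CO)ncn2)CC.[CH2:7]=[CH:6]C#N`

What are the barrier and the length of C9-C7 at the transition state in the step `c1ccc(cc1)-c1c(sc2c1c([NH:1][CH:9]CO)ncn2)CC.[CH2:7]=[CH:6]C#N>>c1(c(c2c(ncnc2[NH:1][C@@H:9](CO)[CH2:7][CH:6]C#N)s1)-c1ccccc1)CC`?

The forecaster saw the structures and the bonds that change; it saw no number from the calculation. In kind, the step is an addition of a carbon radical to an alkene that carries an acceptor group. In the substrate the radical centre C9 is bonded to N1 and to the carbon of the hydroxymethyl group. In the acrylonitrile, C7 is the unsubstituted end of the alkene and C6 bears the cyano group. As drawn, C9-C7 forms and C7-C6 becomes a single bond.

The forecaster reasoned that the nitrogen lone pair makes the radical at C9 nucleophilic and that the cyano group directs attack to C7. It reasoned that the fused pyrimidine ring shares that lone pair, so the radical should be less nucleophilic than a simple alkylamino radical. The forecaster expected a clearly exothermic step, with a carbon-carbon sigma bond replacing a pi bond and a product radical stabilised by the cyano group. It reasoned that such a step should have a long forming bond at the transition state. The forecaster thought that the stabilised attacking radical would make this bond slightly shorter than for a very reactive alkyl radical.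

For the barrier, the forecaster assumed that stacking of the alkene over the aromatic system would hold the partners together. It assumed that contacts between the nitrile and the amine or hydroxyl hydrogens would help. The forecaster reasoned that some of these attractions would be disrupted at the transition state and that restricted soft motions would add to the free energy. The forecaster concluded that these two costs would fix the barrier.

Energies and coordinates come from OrbMol v2, a neural network potential. On the energies, the zero is the partners' complex, with gas-phase free energy (low modes treated after Grimme, at 298 K and 1 atm). For this addition the calculation yields a barrier that comes to 7.2 kcal/mol. The blind guess of 8.0 kcal/mol for the barrier lay 0.8 kcal/mol too high. This step has a -16.6 kcal/mol reaction energy between the path's two minima. The start is one located arrangement of the partners, in one conformer, which need not be the lowest.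

The geometry comes next. The alkene bond appears with C7-C6 measuring 1.33 Å at the reactant end, C7-C6 measuring 1.36 Å in the transition structure and C7-C6 measuring 1.49 Å at the path's product end. The optimised structures also have N1-C9 at 1.38 Å at the path's reactant end, N1-C9 measuring 1.38 Å at the saddle point and N1-C9 measuring 1.46 Å at the end of the path. For the new bond, the product side has C9-C7 of length 1.55 Å at the path's end, and the saddle point shows a C9-C7 separation of 2.29 Å at the transition state. The forecast of 2.31 Å for C9-C7 lay 0.02 Å too long. The potential was fitted to ωB97M-V with def2-TZVPD.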